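What has to happen to the bonds in `C/[CH:6]=[CH:9]\[CH3:7].C/[N:5]=[CH:3]/C>>C[NH:5][CH:3](C)[CH:6](C)[CH:9]=[CH2:7]`, and how high is the barrier of this step?

C3-C6 and N5-H7 have to form, and C7-H7 has to break. Steps of two public data sets, computed anew, with the same pattern of forming, breaking and order-changing bonds between the same elements make up its class.

Let us take the two molecules one at a time. The first, `C/[CH:6]=[CH:9]\[CH3:7]`, is a butene, drawn cis, with its double bond between C6 and C9. C6 carries one hydrogen and a methyl group. C9 carries one hydrogen and the methyl carbon C7, and H7 is one of the three hydrogens on C7. The second molecule, `C/[N:5]=[CH:3]/C`, is an imine with its double bond between C3 and N5. C3 carries one hydrogen and a methyl group. N5 carries a methyl group and no hydrogen, and the two methyl groups are drawn trans across the C3-N5 double bond.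

Now the changes, one by one. C6 of the butene and C3 of the imine are joined as C3-C6 forms. C7-H7 breaks, H7 moves across to the nitrogen, and N5-H7 forms. C3-N5 drops to a single bond. C9-C6 drops to a single bond as well, and C7-C9 rises to a double bond. At the saddle point the reacting atoms form a ring of six atoms: C3, C6, C9, C7, H7 and N5.

The product, `[CH2:7]=[CH:9][CH:6](C)[CH:3](C)[NH:5]C`, is a secondary amine with a terminal alkene: N5 now bears a hydrogen, and C7 is a methylene end.

Electronic energies in the gas phase, barriers from the separated molecules; both levels on geometries from B3LYP-D3(BJ)/def2-SVP. This step's barrier reads 36.3 kcal/mol at B3LYP/def2-SVP and 26.9 kcal/mol at B3LYP-D3(BJ)/def2-SVP, a move by -9.4 kcal/mol. Its class, 52 steps computed alike, has a median of -6.9 kcal/mol for that change, with eight of ten from -8.7 kcal/mol to -5.7 kcal/mol: this step lies under the lower end of that span. For a next step of this class computed alike: add the class's median to the barrier at B3LYP/def2-SVP and allow for 1.8 kcal/mol: in eight of ten or more of these steps the sum lay that near the barrier at B3LYP-D3(BJ)/def2-SVP. On this step itself 36.3 kcal/mol with the median added gives 29.4 kcal/mol, 2.5 kcal/mol from the 26.9 kcal/mol at B3LYP-D3(BJ)/def2-SVP: outside that allowance; taken as it is, the barrier at B3LYP/def2-SVP misses that at B3LYP-D3(BJ)/def2-SVP by 9.4 kcal/mol; this step is one of the 52 steps counted.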